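Start with what is drawn. In `[H]/N=[CH:7]/[CH:3]=[C:6](O)O` the carbon C7 carries an imine nitrogen by a double bond, the hydrogen H7 and the neighbouring carbon C3. C3 bears one hydrogen of its own and is joined by a double bond to C6, and C6 holds two hydroxyl groups. So the chain is an imine joined to an alkene whose outer end carries both oxygens.

The product is `N=[C:7]=[CH:3][CH:6](O)O`. Here the former H7 stands on C6, next to the two hydroxyl groups, and C7 has nothing left but the nitrogen and C3. Reading the two drawings against each other gives the changes: C7-H7 breaks, C6-H7 forms, C6-C3 drops to a single bond, and C3-C7 rises to a double bond. C7 ends up with a double bond on each side.

H7 has to pass from one end of a chain of three carbons to the other end, with C3 in between. At the saddle point the reacting atoms H7, C7, C3 and C6 form a ring of four atoms. The saddle point and the minima on both sides of it were optimised at B3LYP-D3(BJ)/def2-SVP; the other two levels are single points on those structures.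

What does a synthetic chemist want to know from this? How high is the barrier for such a hydrogen shift, and by how much does the number differ when the energy is taken at another level? A word on bookkeeping comes before any energy: barriers are counted from the minimum at the reactant end of the path; unless something else is named they are given in electronic energy, in the gas phase, at B3LYP-D3(BJ)/def2-SVP.

The shifts come before the barriers. Take the first of the other levels: set against B3LYP-D3(BJ)/def2-SVP, M06-2X/def2-TZVP//B3LYP-D3(BJ)/def2-SVP raises the barrier, counted from the minimum at the reactant end of the path, by 3.3 kcal/mol, both in electronic energy in the gas phase. For the second of them, set against B3LYP-D3(BJ)/def2-SVP, ωB97M-V/def2-TZVP//B3LYP-D3(BJ)/def2-SVP raises the barrier, counted from the minimum at the reactant end of the path, by 2.1 kcal/mol, both in electronic energy in the gas phase.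

Now the barriers themselves, in the same order of levels. For this hydrogen shift the calculation finds that the barrier in electronic energy above the minimum at the reactant end of the path in the gas phase, always with the saddle point and the minima on both sides as optimised at B3LYP-D3(BJ)/def2-SVP, comes to 71.5 kcal/mol at B3LYP-D3(BJ)/def2-SVP, 74.8 kcal/mol at M06-2X/def2-TZVP and 73.6 kcal/mol at ωB97M-V/def2-TZVP.

What about the energy of the product against the reactant? With the geometry's own level the result is a 19.2 kcal/mol reaction energy in electronic energy between the minima at the two ends of the path at B3LYP-D3(BJ)/def2-SVP in the gas phase. The next level yields a 14.8 kcal/mol reaction energy in electronic energy between the minima at the two ends of the path at M06-2X/def2-TZVP//B3LYP-D3(BJ)/def2-SVP in the gas phase. For the third level the computed value is a 15.2 kcal/mol reaction energy in electronic energy between the minima at the two ends of the path at ωB97M-V/def2-TZVP//B3LYP-D3(BJ)/def2-SVP in the gas phase.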